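How much does the barrier of this step depend on the kind of calculation, and what do I allow for on a next step like it?

Start from the drawing, with the groups on the reacting atoms in `N[c:4]1[n:8]o[cH:9][cH:5]1>>N[C:4]1=[CH:5][C@@H:9]2O[N:8]12`. A carbon-nitrogen bond forms, an aromatic carbon-carbon bond becomes a double bond, an aromatic carbon-carbon bond becomes a single bond, an aromatic carbon-nitrogen bond becomes a single bond, an aromatic carbon-oxygen bond becomes a single bond and an aromatic nitrogen-oxygen bond becomes a single bond: this step and the other members of its class, steps that start from one molecule, taken from two public data sets and computed anew, share this pattern of bonds. Of a structure only the changing bonds, and which of them have an atom in common, decide on membership; 10 non-hydrogen atoms is the largest member's size.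

The reactant is a five-membered aromatic ring with one amino group as its substituent. That amino group sits on C4, whose ring neighbours are N8 and C5. N8 carries no hydrogen and is bonded to the ring oxygen on its other side. The same oxygen is bonded to C9, which bears one hydrogen, and C5, between C9 and C4, bears one hydrogen too. N8 and C9 are linked through the ring oxygen on one side and through C4 and C5 on the other. The step joins them directly: N8-C9 forms. C9-C5 drops to a single bond, C4-C5 rises to a double bond, and C4-N8 drops to a single bond. The product is bicyclic: a three-membered ring of N8, the oxygen and C9 shares the N8-C9 bond with a four-membered ring of N8, C4, C5 and C9. N8 now bears three ring bonds, C9 is a stereocentre with its one hydrogen, and C4 carries the amino group on its double bond to C5.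

Both barriers are electronic energies in the gas phase, counted from the minimum at the reactant end of the path, on geometries from B3LYP-D3(BJ)/def2-SVP. This step's barrier reads 91.8 kcal/mol at M06-2X/def2-TZVP and 90.9 kcal/mol at ωB97M-V/def2-TZVP, a move by -0.9 kcal/mol. The class's own record, 33 steps computed alike: a median move of -1.3 kcal/mol, eight of ten from -1.9 kcal/mol to -1.1 kcal/mol: this step lies over the upper end of that span. The barrier at ωB97M-V/def2-TZVP of a next step computed alike is estimated by its barrier at M06-2X/def2-TZVP with the class's median added, give or take 0.6 kcal/mol: eight of ten or more of the counted steps lay inside. With nothing added this step's barriers at M06-2X/def2-TZVP and at ωB97M-V/def2-TZVP lie 0.9 kcal/mol apart; the sum with the median, 90.5 kcal/mol, is 0.4 kcal/mol off, within the allowance; the allowance is the longer of the span's two sides from the median, so a step beyond the end nearer the median can still lie within the allowance. This step belongs to the 33 steps counted.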